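How much energy stands between the two molecules on the left of this reaction and the one molecule on the right?

`CCOC(=O)/[CH:1]=[CH:8]/C=C/[C@H]1O[C@H](n2ccc(=O)[nH]c2=O)[C@H](O)[C@@H]1O.C1[CH:6]=[CH:9][CH:5]=[CH:2]1>>CCOC(=O)[C@H:1]1[C@H:8](/C=C/[C@H]2O[C@H](n3ccc(=O)[nH]c3=O)[C@H](O)[C@@H]2O)[C@H:6]2C[C@@H:2]1[CH:5]=[CH:9]2`

As drawn, the step is a Diels-Alder reaction.

Which bonds have to form? The substrate carries two carbon-carbon double bonds in its side chain, and the labels pick out C1-C8, the one that bears the ester group. C8-C6 forms and C1-C2 forms. C6 and C2 are the two ends of the diene in the cyclopentadiene.

What becomes of the double bonds as drawn? C1-C8 becomes a single bond. C6-C9 and C5-C2 each drop to a single bond, and C9-C5 becomes double.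

What sits on the reacting atoms? C1 bears the ester group and one hydrogen. C8 bears one hydrogen and a further carbon-carbon double bond, which is drawn unchanged in the product. That double bond leads to a five-membered ring with one oxygen atom, two hydroxyl groups and a ring bound through nitrogen. In the cyclopentadiene, C6 and C2 are both bound to the same methylene carbon, and in the product this carbon forms a one-carbon bridge. A neural network potential named OrbMol v2 supplied energies and coordinates. The potential was fitted to ωB97M-V with def2-TZVPD. Geometries and energies both carry a correction from a small network taught on related steps at the potential's target DFT level.

C1 and C8 carry different groups. Are the two new bonds equally long at the saddle point, or is one of them shorter? C8-C6 in the transition structure, 2.18 Å, and C1-C2, 2.20 Å, are about the same. For comparison, the computation gives C8-C6 measuring 1.56 Å at the product end and C1-C2 at 1.57 Å at the path's end.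

In what comes next, GFN2-xTB provided the Wiberg bond orders and the charges. How far have the bonds changed at the saddle point? The new bonds show a C8-C6 bond order of 0.33 at the saddle and a C1-C2 bond order of 0.32. The reacting bond of the substrate stands at a C1-C8 bond order of 1.41. Within the cyclopentadiene ring the computed values are a C6-C9 bond order of 1.44, a C9-C5 bond order of 1.41 and a C5-C2 bond order of 1.45.

Which partner gives charge to the other? The cyclopentadiene has given up electron density at the transition state, and the substrate has taken up electron density at the transition state.

For the energies, counting starts at the isolated molecules, with gas-phase electronic energy.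

How high, then, is the step? The calculation arrives at an activation barrier of 16.1 kcal/mol. The path was followed from a single initial conformer.

And what separates the two sides of the reaction? The step closes with a -24.8 kcal/mol reaction energy between the separate, relaxed molecules of both sides. The carbonyl group on the alkene lies away from the diene (exo), and the other approach is not told here.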